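The first thought on seeing this reaction goes to the charges drawn on its left side: `CCC[N@@H+:9]([C@H](c1ccnc(Nc2ccc(C#N)cc2)n1)c1ccccc1Cl)[C@:7](Oc1ccccc1)(OC(C)(C)C)[O-:3].c1cc[c:1](=[O:6])[nH:2]c1>>c1cccc(c1Cl)[C@@H](c1ccnc(Nc2ccc(cc2)C#N)n1)[N:9]([C@@:7](Oc1ccccc1)([OH:3])OC(C)(C)C)CCC.[n:2]1[c:1]([OH:6])cccc1`. In the substrate N9 bears H9 and a formal positive charge, while O3 bears a formal negative charge, and N9 and O3 are both bonded to C7. The same carbon also carries a phenoxy group and a tert-butoxy group. The pyridone holds H2 on its ring nitrogen N2, and O6 is doubly bonded to C1. On the right side O3 bears the former H2, O6 bears the former H9, and N2 carries no hydrogen. The O3-H2 and H9-O6 bonds form, and the N9-H9 and N2-H2 bonds break. What happens here is a proton relay through 2-pyridone that turns a zwitterionic tetrahedral adduct into the neutral one.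

The forecaster reasoned that such a separation of charge would be very costly in the gas phase. It expected O3 to remain a strong base despite the two other oxygens on C7. The forecaster thought that N9 would be a strong acid with the pyrimidinyl and chlorophenyl substituents on its benzylic carbon. The forecaster concluded that the step should be strongly exergonic. Zero-point and thermal corrections on proton motion were expected to reduce the effective barrier further. Because the step should be exergonic, the transition state was expected to be early with respect to H9. The forecaster pictured the highest point with H9 in transit between N9 and O6. The N9-H9 bond should be stretched only moderately beyond its normal length, and the forming H9-O6 contact should remain longer than that bond.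

The source of structures and energies is a neural network potential named OrbMol v2. For what comes next, the zero is the starting minimum, with gas-phase free energy (low modes after Grimme, 1 atm and 298 K); at the reactant end the molecules form one complex. The calculation puts the step at a barrier of 4.2 kcal/mol. The blind forecast of 3.5 kcal/mol for the barrier lay 0.7 kcal/mol too low. The balance of the step is a reaction energy that comes to -0.9 kcal/mol from one end of the path to the other, the products lying together as one complex. At this level, and from complex to complex, the step is less exergonic than the forecaster expected. Just one starting arrangement and conformer of the partners was followed.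

Now to the saddle point and its bonds. The Wiberg bond orders were taken from GFN2-xTB. The proton H2 comes next. The reactant has N2-H2 measuring 1.04 Å at the path's reactant end, and the product has O3-H2 of length 1.00 Å at the path's product end. The saddle point shows N2-H2 measuring 1.41 Å in the transition state beside an O3-H2 separation of 1.12 Å at the transition state. In terms of bonding, this same structure has a bond order of 0.30 for N2-H2 and a bond order of 0.55 for O3-H2. The two carbon-oxygen bonds C7-O3 and O6-C1 appear there with a bond order of 1.11 for C7-O3 and a bond order of 1.37 for O6-C1.

The proton H9 remains. Its two bonds at the transition state carry a bond order of 0.63 for N9-H9 and a bond order of 0.25 for H9-O6. On the nitrogen side, the reactant has N9-H9 of length 1.05 Å at the reactant end, and the computed saddle point has an N9-H9 distance of 1.14 Å at the transition state. The forecast of 1.20 Å for N9-H9 came out 0.06 Å too long. N9-H9 at the transition state, 1.14 Å, is shorter than N2-H2, 1.41 Å. On the oxygen side, the product has H9-O6 of length 0.99 Å at the path's end, and the saddle point has H9-O6 measuring 1.40 Å at the saddle. The forecast of 1.32 Å for H9-O6 was 0.08 Å too short. The potential stands in for ωB97M-V/def2-TZVPD. To match DFT on similar steps, the energy of the saddle point was lowered by three tenths of a kcal/mol.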